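Reading `CSc1ccc([N:1]=[N+:4]=[N-:7])cc1.FC(F)(F)[C:8]#[N:5]>>CSc1ccc(-[n:1]2[n:4][n:7][n:5][c:8]2C(F)(F)F)cc1`, the bonds I have to make are N1-C8 and N7-N5, and no pair of atoms bonded on the left stands unbonded on the right.

The step drawn here, read from left to right, is a 1,3-dipolar cycloaddition of an organic azide to a cyano group.

The left side holds two molecules. The azide partner is an aryl azide: a benzene ring with a methylthio group para to the three-nitrogen azide chain. Along that chain, N1 carries the ring, N4 in the middle has the formal plus charge, and N7 at the end has the formal minus charge. The other partner is trifluoroacetonitrile, a small molecule whose cyano group has C8 and N5 joined by a triple bond, with a trifluoromethyl group on C8.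

The right side holds one molecule, a tetrazole: a five-membered ring of four nitrogens and one carbon, drawn with no formal charges. The new bond N1-C8 joins the nitrogen that carries the aryl ring to the carbon that carries the trifluoromethyl group, which puts those two substituents on neighbouring ring atoms. The new bond N7-N5 joins the end of the azide chain to the nitrogen of the cyano group, and that closes the ring. The triple bond C8-N5 of the left side is drawn on the right as a ring bond, and N4-N7 is a ring bond there as well.

A single level serves throughout, B3LYP-D3(BJ)/def2-SVP in the gas phase, for geometries and harmonic frequencies too; each reaction energy is the difference between the separate, relaxed molecules of the two sides: what the product side has, less what the reactant side has; the class is one in which two molecules become one; the free energies refer to 298.15 K and to ideal gases at 1 atm each; by the entropy term is meant minus the temperature times the step's change of entropy: plus where entropy falls, minus where it rises.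

The electronic reaction energy of this step, -34.8 kcal/mol, becomes -17.7 kcal/mol in free energy: the correction amounts to +17.1 kcal/mol.

The entropy term alone comes to +14.3 kcal/mol: the product is one molecule where two moved and turned freely, and that motion is now vibration; zero-point energy and thermal enthalpy make up the other +2.8 kcal/mol of the correction.

Taking every class together, over 30,148 computed steps in which two molecules become one, none larger than 28 non-hydrogen atoms, the median correction is +18.1 kcal/mol, four in five from +16.0 kcal/mol to +19.8 kcal/mol; a step of an unknown class can go by the rule by the count of molecules: add 18.1 kcal/mol to its electronic reaction energy, with a margin of 2.1 kcal/mol. The margin is too narrow for some kinds of joining, though, whose correction is only about 15 kcal/mol.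

Among 31 counted steps of this class the median correction is +17.5 kcal/mol; +16.9 kcal/mol to +18.2 kcal/mol holds four in five; the step told here stands inside that range.

To estimate the reaction energy in free energy of a further step of this class, add 17.5 kcal/mol to its electronic reaction energy and allow a margin of 0.7 kcal/mol (how far that range reaches from its median: at least four in five of the counted steps stay within that margin); both margins are on the correction between the two kinds of energy, neither on the level's own error.

The rule by the count of molecules, worked on this step, gives -16.7 kcal/mol where the calculation has -17.7 kcal/mol: 1.0 kcal/mol apart, inside that rule's margin of 2.1 kcal/mol.

With the class known, -34.8 kcal/mol plus 17.5 kcal/mol comes to -17.3 kcal/mol, which leaves 0.4 kcal/mol to the computed -17.7 kcal/mol, inside the class's margin of 0.7 kcal/mol; the nearer estimate is the class's.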